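Which groups sit on the reacting atoms as drawn? The reaction is `C[C:1](C)=[O+:8][O-:3].COC(=O)C1([SH:9])CC1>>COC(=O)C1([S:9][C:1](C)(C)[O:8][OH:3])CC1`.

As drawn, from left to right, this step is an addition of the S-H bond of a single thiol molecule across a carbonyl oxide, computed in the gas phase.

What does the carbonyl oxide bring? It is `C[C:1](C)=[O+:8][O-:3]`, and two methyl groups sit on C1. C1 is joined to O8 by a double bond. O8 bears the formal positive charge, and O3, bonded to O8, bears the formal negative charge.

What does the thiol bring? It is `COC(=O)C1([SH:9])CC1`. Its carbon skeleton holds a three-membered ring, and one ring carbon carries a methyl ester group. That same ring carbon carries S9, the sulfur that holds H9. Neither this ring carbon nor C1 bears a hydrogen.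

What stands on the product side? One molecule stands there, `COC(=O)C1([S:9][C:1](C)(C)[O:8][OH:3])CC1`, and it holds every atom of the two reactants. S9 is the link between the ring carbon and C1. On this side C1 bears S9 and O8 beside its two methyl groups, and the chain from O8 through O3 ends in H9. Neither O8 nor O3 bears a formal charge here.

Which bonds are new and which are gone? C1-S9 is a new bond, and it joins the two molecules. O3-H9 is a new bond as well. S9-H9 breaks. C1-O8 drops to a single bond.

The class is one in which two molecules become one; everything here is at B3LYP-D3(BJ)/def2-SVP in the gas phase, the geometries and harmonic frequencies too; for both reaction energies the reactant side's energy is taken off the product side's: a difference between the separate, relaxed molecules of the two sides; the free energies refer to 298.15 K and to ideal gases at 1 atm each; by the entropy term is meant minus the temperature times the step's change of entropy: plus where entropy falls, minus where it rises. This step's reaction energy is -46.4 kcal/mol in electronic energy and -27.8 kcal/mol in free energy: a correction of +18.6 kcal/mol. By itself the entropy term is +14.6 kcal/mol: of two molecules' translation and rotation only one molecule's is left in the product; beside the entropy term stands +4.0 kcal/mol of zero-point energy and thermal enthalpy. For the 30,148 computed steps of whatever class in which two molecules become one, the largest with 28 non-hydrogen atoms, the correction has a median of +18.1 kcal/mol, and four in five lie between +16.0 kcal/mol and +19.8 kcal/mol; a step of an unknown class can go by the rule by the count of molecules: add 18.1 kcal/mol to its electronic reaction energy, with a margin of 2.1 kcal/mol. That count is mostly of cycloadditions, though, and a whole class of any kind can lie outside its margin, often at about 15 kcal/mol. Among 92 counted steps of this class the median correction is +17.8 kcal/mol; +17.0 kcal/mol to +19.1 kcal/mol holds four in five; this step lies inside that range. To estimate the reaction energy in free energy of a further step of this class, add 17.8 kcal/mol to its electronic reaction energy and allow a margin of 1.3 kcal/mol (that range's widest reach from the median: at least four in five of the counted corrections are inside that margin); both margins are on the correction between the two kinds of energy, neither on the level's own error. Here the rule by the count of molecules yields -28.3 kcal/mol and the calculation -27.8 kcal/mol: a gap of 0.5 kcal/mol, inside that rule's margin of 2.1 kcal/mol. Worked with the class's median, -46.4 kcal/mol plus 17.8 kcal/mol comes to -28.6 kcal/mol, which lies 0.8 kcal/mol from the computed -27.8 kcal/mol, inside the class's margin of 1.3 kcal/mol; the nearer estimate is the one by the count of molecules.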